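Notes to self on the ring closure of `CC(C)(C)O[C:7](/[CH:8]=[CH:5]\[CH:1]=[CH2:3])=[CH2:4]` to `CC(C)(C)O[C:7]1=[CH:8][CH:5]=[CH:1][CH2:3][CH2:4]1`.

Start with what the drawing shows. The reacting chain is six carbons: C3, C1, C5, C8, C7, C4. Both ends, C3 and C4, are terminal methylene carbons. C7 is the only substituted position in the chain; it carries the tert-butoxy oxygen and is directly bonded to C4 and C8. C1, C5 and C8 each bear one hydrogen. The middle double bond C5-C8 is drawn cis, which places the two arms of the chain on the same side of it.

Bookkeeping of bonds. C3-C4 forms, and this closes a six-membered carbocycle in the product. C3-C1 drops to a single bond, C5-C8 drops to a single bond, and C7-C4 drops to a single bond. C1-C5 rises to a double bond, and C8-C7 rises to a double bond. The tert-butoxy group stays on C7 throughout and ends up on a ring double bond. One molecule in, one molecule out.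

Open questions for these notes: how high is the barrier for this closure, and what does the number do when other levels are evaluated as single points on the saddle point and minima already optimised?

Convention before any energies: the level is B3LYP-D3(BJ)/def2-SVP in the gas phase and the energies are given in electronic energy, unless something else is named; a barrier is counted from the reactant at its lowest located minimum.

Now the shifts. For the closure of C3-C4, set against B3LYP-D3(BJ)/def2-SVP, M06-2X/6-31G(d)//B3LYP-D3(BJ)/def2-SVP moves the barrier, counted from the reactant at its lowest located minimum, by 0.5 kcal/mol, which counts as about the same, both in electronic energy in the gas phase. Next level: set against B3LYP-D3(BJ)/def2-SVP, ωB97M-V/def2-TZVP//B3LYP-D3(BJ)/def2-SVP raises the barrier, counted from the reactant at its lowest located minimum, by 1.7 kcal/mol, both in electronic energy in the gas phase.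

Now the barriers themselves, same order of levels. In the calculation, the barrier in electronic energy above the reactant at its lowest located minimum in the gas phase, always with the saddle point and the minima on both sides as optimised at B3LYP-D3(BJ)/def2-SVP, comes to 27.3 kcal/mol at B3LYP-D3(BJ)/def2-SVP, 27.9 kcal/mol at M06-2X/6-31G(d) and 29.0 kcal/mol at ωB97M-V/def2-TZVP.

Reaction energies get their own paragraph. At the geometry's own level the ring closure comes with a -19.5 kcal/mol reaction energy in electronic energy between the separate, relaxed molecules of the two sides at B3LYP-D3(BJ)/def2-SVP in the gas phase. The second level yields a -23.2 kcal/mol reaction energy in electronic energy between the separate, relaxed molecules of the two sides at M06-2X/6-31G(d)//B3LYP-D3(BJ)/def2-SVP in the gas phase. For the third, the computed value is a -22.0 kcal/mol reaction energy in electronic energy between the separate, relaxed molecules of the two sides at ωB97M-V/def2-TZVP//B3LYP-D3(BJ)/def2-SVP in the gas phase.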